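Student: If I only have the drawing of `[H]/[N:3]=[C:4](/C)[CH2:7][CH:6](O)[NH2:2]`, how do I work out how it falls apart into `[H]/N=C\O` and `C=C(C)N`?

Tutor: Start with what sits on the reacting atoms. C6 carries a hydroxyl group, one hydrogen, and the amino nitrogen N2, which bears H2. C6 is joined through the methylene carbon C7 to C4. C4 is the imine carbon: it bears a methyl group and is doubly bonded to N3. Now compare with the products. N3-H2 forms, N2-H2 breaks, and C6-C7 breaks. In the drawing C6-N2 rises to a double bond, C7-C4 rises to a double bond, and C4-N3 drops to a single bond. Count round the atoms N3, C4, C7, C6, N2 and H2: at the transition state the reacting atoms form a ring of six atoms.

Before any number, here is what a forecaster who saw only the structures made of this. The forecaster reasoned that the hydroxyl group on C6 and the methyl group on C4 would each support the new double bond next to it. It reasoned that the amino nitrogen should give up its hydrogen readily, and that the imine nitrogen should take it readily. The forecaster thought that all this would ease the climb, but that cutting a carbon-carbon single bond in a neutral molecule would still cost a great deal. On the sequence, the forecaster argued that a light hydrogen passing between two nitrogens should move easily, so that N3-H2 would change before C6-C7. The forecaster expected a single stage, because it pictured all the changes as coupled through one cyclic flow of electrons. It judged that the transition state would be central, since it assumed reactant and products to lie close in energy.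

Now walk the path from the reactant end. Two conventions are needed: the level is B3LYP-D3(BJ)/def2-SVP in the gas phase and the energies are given in electronic energy, unless something else is named; a barrier is counted from the minimum at the reactant end of the path. Also, bond orders are Wiberg bond orders in the IAO basis and charges are IAO charges.

At the start of the stretch, look at where H2 stands between its two nitrogens and at the carbon-carbon link: 2% into the stretch of the path in which the bonds change, the electronic energy at B3LYP-D3(BJ)/def2-SVP in the gas phase stands at 15.4 kcal/mol above the minimum at the reactant end of the path; N3-H2 is 2.08 Å long (bond order 0.03), N2-H2 is 1.02 Å long (0.89), C6-C7 is 1.68 Å long (0.88).

Next, go on toward the middle of the stretch and look at the same three bonds again, asking yourself which of them shows a different length and bond order from the values you have just read. There, 49% into that stretch the energy stands at 38.0 kcal/mol; N3-H2 is 1.73 Å long (bond order 0.12), N2-H2 is 1.04 Å long (0.78), C6-C7 is 2.20 Å long (0.52).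

Where is the top? In the calculation the transition state comes at 69% of the stretch of the path in which the bonds change. As for the three bonds at that place, C6-C7 is further along than N3-H2 at the transition state, and C6-C7 is further along than N2-H2 at the transition state.

How high is the top? The path's own summit amounts to a 42.7 kcal/mol barrier in electronic energy above the minimum at the reactant end of the path at B3LYP-D3(BJ)/def2-SVP in the gas phase. On the same geometries, the second method yields a 51.5 kcal/mol barrier in electronic energy above the minimum at the reactant end of the path at ωB97M-V/def2-TZVP//B3LYP-D3(BJ)/def2-SVP in the gas phase.

What remains is to set the forecast against all this. On the height, the blind forecast of 38.0 kcal/mol for the barrier in electronic energy above the minimum at the reactant end of the path at B3LYP-D3(BJ)/def2-SVP in the gas phase came out 4.7 kcal/mol too low. The blind forecast that the path would run in one stage holds: the path has a single stage. For the place of the saddle point, the forecast that the transition state would be central holds: judged by how far the bond changes have come, the transition state is central. The sequence of the hydrogen shift and the carbon-carbon cleavage: the forecast that N3-H2 would change before C6-C7 along the path has the numbers leaning against it: they put C6-C7 ahead, though not by enough on every measure for a firm call.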